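The alkene `[CH2:7]=[CH:9]C(OC)OC` has two reacting carbons: C7 is a bare methylene end, and C9 holds one hydrogen and a carbon that bears two methoxy groups. On the other partner, peracetic acid `C[C:10](=[O:4])[O:8][OH:2]`, the oxygen O2 carries H2 and is joined to O8, which is bonded to the carbonyl carbon C10, and C10 also holds the carbonyl oxygen O4 and a methyl group. Drawn with its labels, the step is `COC(OC)[CH:9]=[CH2:7].C[C:10](=[O:4])[O:8][OH:2]>>COC(OC)[C@@H:9]1[CH2:7][O:2]1.C[C:10]([OH:4])=[O:8]`. As drawn, from left to right, this step is an epoxidation of an alkene by a peracid (the Prilezhaev reaction). On the product side stands the epoxide `COC(OC)[C@@H:9]1[CH2:7][O:2]1`, a three-membered ring of C7, C9 and O2, next to acetic acid `C[C:10](=[O:8])[OH:4]`. The new bonds are C7-O2 and C9-O2, and O2 passes from O8 to the alkene carbons. The O2-O8 bond breaks. H2 passes from O2 to O4: the new bond H2-O4 forms and the O2-H2 bond is lost. C7-C9 drops to a single bond. At the acid end, C10-O4 drops to a single bond and O8-C10 rises to a double bond. C9 is a stereocentre in the epoxide, with the one configuration that the structure shows. The two levels differ in how the energy is computed, not in the structures: the geometries are those of B3LYP-D3(BJ)/def2-SVP; reaction energies are differences between the separate, relaxed molecules of the two sides; electronic energies in the gas phase are used throughout. This step's reaction energy reads -48.7 kcal/mol at B3LYP-D3(BJ)/def2-SVP and -49.6 kcal/mol at ωB97M-V/def2-TZVP: the reaction energy shifts by -0.9 kcal/mol. For this class (503 counted steps), the median shift is -2.0 kcal/mol and eight of ten fall between -2.8 kcal/mol and -1.4 kcal/mol; among those counted, this step lies over that span. For a further step in this class, its reaction energy at B3LYP-D3(BJ)/def2-SVP less 2.0 kcal/mol stands for the one at ωB97M-V/def2-TZVP; 0.8 kcal/mol is the margin (how far that span reaches from its median); it is the shift's spread that the margin measures: how near either level comes to the true value is another matter. Worked on this step, -48.7 kcal/mol less 2.0 kcal/mol makes -50.7 kcal/mol; at ωB97M-V/def2-TZVP the calculation gives -49.6 kcal/mol, 1.1 kcal/mol away, outside the margin.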